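Groups around the reacting atoms, left side of the step, `CC(C)[C@H:1]([O:4][CH:6]=[CH2:9])[C:5]#[C:7]C`: C1 carries an isopropyl group and one hydrogen, and it links O4 to the alkyne carbon C5. The other alkyne carbon, C7, carries a methyl group. O4 carries a vinyl group, with C6 on the oxygen and C9 as the terminal methylene. On the right side, `CC(C)[CH:1]=[C:5]=[C:7](C)[CH2:9][CH:6]=[O:4]`, the atoms C1, C5 and C7 make up an allene, C7 holds its methyl group and C9, and C6 is an aldehyde carbon with O4 as its oxygen.

Reading the two sides against each other: C9-C7 forms and O4-C1 breaks. C6-O4 rises to a double bond, C1-C5 rises to a double bond, C5-C7 drops from a triple to a double bond and C9-C6 drops to a single bond. Counted through C1, O4, C6, C9, C7 and C5, the reacting atoms form a ring of six atoms at the transition state.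

The step drawn here, read from left to right, is a propargyl Claisen-type [3,3]-sigmatropic rearrangement to an allene.

In the computed transition state, the group on the carbon losing its bond to oxygen is pseudo-axial: seen along the breaking bond, it lies nearer than that carbon's hydrogen to the carbon beyond the oxygen; the pseudo-equatorial arrangement was not computed, so this barrier is that of the pseudo-axial arrangement alone and is not shown to be the reaction's lowest.

From the structures alone, one would start from the ordinary alkene version of this shift. The forecaster reasoned that the alkyne version would be somewhat harder. It reasoned that the linear triple bond would have to bend toward C9, and that the forming allene would carry a cost. The forecaster expected the isopropyl group and the methyl group to bring little net change.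

For the energy of the whole step, the forecaster expected a strong carbonyl and a new carbon-carbon single bond to outweigh the lost carbon-oxygen single bond and carbon-carbon double bond. It reasoned that the allene would give back a good part of that gain, and that the lost conjugation of the enol ether would cost something too. The forecaster concluded that the step would be clearly but moderately exothermic.

Now the height of the climb, and first the convention for every number below. Unless something else is named, an energy here is an electronic energy at ωB97M-V/def2-TZVP on geometries from B3LYP-D3(BJ)/def2-SVP in the gas phase, and a barrier is counted from the reactant at its lowest located minimum.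

The calculation gives a barrier of 34.0 kcal/mol in electronic energy above the reactant at its lowest located minimum at ωB97M-V/def2-TZVP//B3LYP-D3(BJ)/def2-SVP in the gas phase. The blind forecast of 31.0 kcal/mol for the barrier in electronic energy above the reactant at its lowest located minimum at ωB97M-V/def2-TZVP//B3LYP-D3(BJ)/def2-SVP in the gas phase came out 3.0 kcal/mol too low.

Next, the same saddle point under other levels. Keeping the structures of the saddle point and of the minima on both sides as B3LYP-D3(BJ)/def2-SVP gave them, the barrier in electronic energy above the reactant at its lowest located minimum in the gas phase is 28.4 kcal/mol at B3LYP-D3(BJ)/def2-SVP, 28.1 kcal/mol at B3LYP/6-31G(d), 29.7 kcal/mol at PBE0-D3(BJ)/def2-TZVP, 35.5 kcal/mol at ωB97X-D/def2-SVP and 34.0 kcal/mol at ωB97M-V/def2-TZVP.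

Each of these can also be read as a shift against the level of the geometry. In electronic energy in the gas phase, the change from B3LYP-D3(BJ)/def2-SVP to B3LYP/6-31G(d)//B3LYP-D3(BJ)/def2-SVP moves the barrier, counted from the reactant at its lowest located minimum, by 0.3 kcal/mol, which counts as about the same. The next pair of numbers gives this: in electronic energy in the gas phase, the change from B3LYP-D3(BJ)/def2-SVP to PBE0-D3(BJ)/def2-TZVP//B3LYP-D3(BJ)/def2-SVP raises the barrier, counted from the reactant at its lowest located minimum, by 1.3 kcal/mol. Then in electronic energy in the gas phase, the change from B3LYP-D3(BJ)/def2-SVP to ωB97X-D/def2-SVP//B3LYP-D3(BJ)/def2-SVP raises the barrier, counted from the reactant at its lowest located minimum, by 7.1 kcal/mol.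

Solvent comes last. Going from the gas phase to a conductor-like polarizable continuum model of acetonitrile at B3LYP-D3(BJ)/def2-SVP, in electronic energy, moves the barrier, counted from the reactant at its lowest located minimum, by 0.4 kcal/mol, which counts as about the same. For the second acetonitrile model, going from the gas phase to the SMD (solvation model based on density) continuum model of acetonitrile at B3LYP-D3(BJ)/def2-SVP, in electronic energy, moves the barrier, counted from the reactant at its lowest located minimum, by 0.3 kcal/mol, which counts as about the same. Toluene starts the same way: going from the gas phase to a conductor-like polarizable continuum model of toluene at B3LYP-D3(BJ)/def2-SVP, in electronic energy, moves the barrier, counted from the reactant at its lowest located minimum, by 0.2 kcal/mol, which counts as about the same. Its second model closes the set: going from the gas phase to the SMD (solvation model based on density) continuum model of toluene at B3LYP-D3(BJ)/def2-SVP, in electronic energy, moves the barrier, counted from the reactant at its lowest located minimum, by 0.4 kcal/mol, which counts as about the same.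

Now where the step leads. The step has a -18.0 kcal/mol reaction energy in electronic energy between the minima at the two ends of the path at ωB97M-V/def2-TZVP//B3LYP-D3(BJ)/def2-SVP in the gas phase. The same path shows a -19.2 kcal/mol reaction energy in electronic energy between the minima at the two ends of the path at B3LYP-D3(BJ)/def2-SVP in the gas phase. The two sides also have a -16.8 kcal/mol reaction energy in electronic energy between the separate, relaxed molecules of the two sides at ωB97M-V/def2-TZVP//B3LYP-D3(BJ)/def2-SVP in the gas phase. The blind forecast of -13.0 kcal/mol for the reaction energy in electronic energy between the separate, relaxed molecules of the two sides at ωB97M-V/def2-TZVP//B3LYP-D3(BJ)/def2-SVP in the gas phase came out 3.8 kcal/mol too high.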